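`C[CH:2]=[N+:9]=[N-:5].Clc1ccccc1C[C:6]#[CH:3]`

Five atoms make up the ring in which the bonds change: C2, N9 and N5 on one side, C6 and C3 on the other. The reaction as drawn is `C[CH:2]=[N+:9]=[N-:5].Clc1ccccc1C[C:6]#[CH:3]>>C[C@@H:2]1[N:9]=[N:5][C:6](Cc2ccccc2Cl)=[CH:3]1`. The step drawn here, read from left to right, is a 1,3-dipolar cycloaddition of a diazo compound to an alkyne.

Start with the left-hand partner. C2 carries a methyl group and one hydrogen and is joined by a double bond to N9, which bears the formal plus charge; N5 is the end atom of the chain and bears the formal minus charge. On the right-hand partner, C3 is the alkyne carbon with the hydrogen. C6 is the alkyne carbon with the methylene group, and that group leads to a benzene ring with a chlorine next to the point of attachment. That benzene ring and its chlorine stand outside the five atoms.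

Two bonds form, C2-C3 and N5-C6, and these two close the new ring. C2-N9 drops to a single bond, and C3-C6 drops to a double bond. N9-N5 is drawn as a double bond on both sides. C2 ends up with four single bonds: to its methyl group, its hydrogen, N9 and C3. C3 keeps its hydrogen, and C6 keeps its methylene group. The drawing alone leaves open how high the climb is and where its top lies.

For what comes next, unless something else is named, an energy here is an electronic energy at B3LYP-D3(BJ)/def2-SVP in the gas phase and a barrier is counted from the complex of the two partners. The bond orders are of Wiberg's kind, in the IAO basis.

Take the pairs C2 and C3, and N5 and C6. In the calculation, the point at 1% of the stretch of the path in which the bonds change has an electronic energy at B3LYP-D3(BJ)/def2-SVP in the gas phase of 10.0 kcal/mol above the complex of the two partners, with 2.61 Å for C2-C3 (bond order 0.06), 2.65 Å for N5-C6 (0.05).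

How high is the climb? The calculation gives a barrier of 16.6 kcal/mol at B3LYP-D3(BJ)/def2-SVP in the gas phase, in electronic energy, above the complex of the two partners. Next to it stands a barrier of 17.5 kcal/mol at ωB97M-V/def2-TZVP//B3LYP-D3(BJ)/def2-SVP in the gas phase, in electronic energy, above the complex of the two partners.

Where does the transition state lie? The transition state comes at 29% of the stretch of the path in which the bonds change.

How far have C2-C3 and N5-C6 come at the transition state? At the transition state the two forming bonds stand, on average, at 24% of their change in bond order; under 40% counts as early and over 60% as late, so it is early; the per cent of the stretch measures something else, the place on the way. The path runs in one stage.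

For C2, C3, N5 and C6, the point at 29% of the stretch of the path in which the bonds change has an electronic energy at B3LYP-D3(BJ)/def2-SVP in the gas phase of 16.6 kcal/mol above the complex of the two partners, with 2.25 Å for C2-C3 (bond order 0.29), 2.39 Å for N5-C6 (0.22). From the point at 29% of that stretch the energy has 69.3 kcal/mol yet to fall to the minimum at the product end of the path. The step has a reaction energy of -52.7 kcal/mol at B3LYP-D3(BJ)/def2-SVP in the gas phase, in electronic energy, between the minima at the two ends of the path.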